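`COB(OC)[C@H]1[C@H](C)[C@@H:8]2[N:3]=[N:1][C@@:9]1(C)[N:6]=[N:5]2`

Two bonds have to break, C9-N6 and N5-C8, and no bond has to be made between atoms that start apart: `COB(OC)[C@H]1[C@H](C)[C@@H:8]2[N:3]=[N:1][C@@:9]1(C)[N:6]=[N:5]2>>COB(OC)[C@H]1[C@H](C)[CH:8]=[N:3][N:1]=[C:9]1C.[N:5]#[N:6]`. As drawn, from left to right, this step is a retro-Diels-Alder loss of dinitrogen from the bicyclic adduct of an azine and an alkene. The reactant is a cage with three bridges strung between two bridgehead carbons, C8 and C9, and each bridge has two atoms. One bridge is the N3-N1 unit, drawn as a double bond, with N3 on C8 and N1 on C9. The second is the N6-N5 unit, also drawn as a double bond, with N5 on C8 and N6 on C9. The third is a pair of saturated ring carbons: the one on C9 carries a boron atom with two methoxy groups, and the one on C8 carries a methyl group. C8 itself bears a hydrogen, and C9 bears a methyl group. Any two bridges, with C8 and C9, make a ring of six atoms. As C9-N6 and N5-C8 break, the N6-N5 bridge departs as dinitrogen, and N6-N5 rises to a triple bond. The product has a single six-membered ring: C8-N3 rises to a double bond, C9-N1 rises to a double bond, and N3-N1 drops to a single bond. In that ring C8 carries its hydrogen and C9 its methyl group, each on a carbon doubly bonded to nitrogen. Both barriers are electronic energies in the gas phase, counted from the reactant at its lowest located minimum, on geometries from B3LYP-D3(BJ)/def2-SVP. This step's barrier is 10.6 kcal/mol at B3LYP-D3(BJ)/def2-SVP and 9.1 kcal/mol at B3LYP-D3(BJ)/def2-TZVP: it moves by -1.5 kcal/mol. Eight of ten of the 376 steps of its class computed alike show a move between -1.5 kcal/mol and -1.1 kcal/mol, with a median of -1.3 kcal/mol: this step lies at the lower edge of that span. Take the barrier at B3LYP-D3(BJ)/def2-SVP of a next step computed alike and add the median of its class; the barrier at B3LYP-D3(BJ)/def2-TZVP should lie within 0.2 kcal/mol of that: the sum lay that near in eight of ten or more of the steps counted. With nothing added this step's barriers at B3LYP-D3(BJ)/def2-SVP and at B3LYP-D3(BJ)/def2-TZVP lie 1.5 kcal/mol apart; adding the median gives 9.3 kcal/mol and leaves 0.2 kcal/mol: within the allowance. This step belongs to the 376 steps counted.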